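Which bonds change in `C[B:8](C)[C@H:2]1[CH:3]=[CH:7][CH:1]=[C:5]1c1cc(F)cc(F)c1>>C[B:8](C)[C@@H:3]1[CH:2]=[C:5](c2cc(F)cc(F)c2)[CH:1]=[CH:7]1`, and how high is the barrier of this step? B8-C3 has to be made and B8-C2 has to be broken. As drawn, from left to right, this step is a [1,5]-sigmatropic shift of a boryl group around a cyclopentadiene ring.

The reactant is a five-membered carbon ring with one saturated member, C2, which is a stereocentre as drawn. C2 carries one hydrogen atom and the boron atom B8, and its ring neighbours are C3 and C5. B8 has three bonds in all: two to methyl groups and one to C2. The other four ring atoms make up the diene, in which C3-C7 and C1-C5 are double bonds and C7-C1 is the single bond between them. C3, C7 and C1 each carry one hydrogen atom. C5 carries none and bears the aryl group instead, a phenyl ring with a fluorine atom at each of its two meta positions. No atom has a formal charge in either structure.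

B8 leaves C2 for C3, the ring neighbour that bears a hydrogen atom. Four ring bonds change with it. C2-C5 rises to a double bond and C7-C1 rises to a double bond, while C3-C7 drops to a single bond and C1-C5 drops to a single bond. No ring bond is made or broken, and the five ring atoms stay joined in the same sequence.

In the product `C[B:8](C)[C@H:3]1[CH:7]=[CH:1][C:5](c2cc(F)cc(F)c2)=[CH:2]1`, C3 is the saturated ring carbon and the stereocentre, with B8 and one hydrogen atom on it. C2 keeps its hydrogen atom and now stands between the boron-bearing carbon and the aryl-bearing carbon.

Both barriers are electronic energies in the gas phase, counted from the reactant at its lowest located minimum, on geometries from B3LYP-D3(BJ)/def2-SVP. At M06-2X/def2-TZVP this step's barrier is 3.4 kcal/mol, at ωB97M-V/def2-TZVP 4.0 kcal/mol: a move by +0.6 kcal/mol. That move has a median of +0.6 kcal/mol in its class (44 steps computed alike) and runs from 0.0 kcal/mol to +0.9 kcal/mol in eight of ten: this step lies inside that span. For a next step of this class computed alike: add the class's median to the barrier at M06-2X/def2-TZVP and allow for 0.6 kcal/mol: in eight of ten or more of these steps the sum lay that near the barrier at ωB97M-V/def2-TZVP. For this step the sum is 4.0 kcal/mol and the barrier at ωB97M-V/def2-TZVP 4.0 kcal/mol: 0.0 kcal/mol apart, within the allowance; with nothing added the two barriers lie 0.6 kcal/mol apart; this step is itself among the 44 steps counted.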